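A: What does the methyl radical do to this substrate, and how high is the barrier?

B: Look at the drawing: `FC(F)(F)[c:1]1[cH:2]c(Nc2cc(ccc2)NC(C=C)=O)nc(n1)SCc1ccc(Cl)cc1.[CH3:8]>>c1(NC(=O)C=C)cccc(c1)N[C]1[C@@H:2]([C:1](=NC(=N1)SCc1ccc(Cl)cc1)C(F)(F)F)[CH3:8]`. C2 carries a hydrogen. C1 beside it carries the trifluoromethyl group. The other neighbour of C2 is the ring carbon bearing the amino nitrogen, which links the ring to the aryl group. C8 is the carbon of the methyl radical. Between the two sides, C2-C8 forms and C2-C1 drops to a single bond. The product shows C2 bearing both its hydrogen and the methyl group, with the unpaired electron drawn on the carbon that bears the amino nitrogen.

The drawing shows an addition of a small carbon radical to a carbon of a six-membered aromatic ring.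

Now think it through as the forecaster did. The closest comparison should be methyl addition to an ordinary aromatic ring. The forecaster reasoned that the trifluoromethyl group and the ring nitrogens should help the methyl radical by lowering the acceptor orbital. It expected the amino donor to counteract this in part, but it also expected that donor to stabilise the developing radical. The forecaster judged that a free-energy penalty would come on top of the electronic barrier because two species become one. The forecaster thought the transition state should be fairly early because the addition would be exothermic, so it expected the forming bond to remain long.

The calculation gives C2-C8 measuring 2.22 Å in the transition structure, beside C2-C1 at 1.39 Å in the transition structure. The forecast of 2.27 Å for C2-C8 proved 0.05 Å too long. For the two outer pictures, the calculation adds C2-C1 measuring 1.37 Å in the path's first minimum, C2-C1 measuring 1.50 Å at the path's product end and C2-C8 measuring 1.54 Å at the product end.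

Next comes the height of the climb. OrbMol v2 (a neural network potential) supplied both geometries and energies. For the energies, gas-phase free energy (1 atm, 298 K, Grimme's treatment of low modes) is meant, measured from the isolated molecules. This step has a barrier that comes to 16.7 kcal/mol. The blind guess of 17.0 kcal/mol for the barrier was 0.3 kcal/mol too high. For the whole step there is a reaction energy that comes to -10.3 kcal/mol between the separated, relaxed molecules of the two sides. The path started from a single initial conformer. The potential was fitted to ωB97M-V with def2-TZVPD. A correction fitted to DFT on similar steps raised the energy of the separated reactants by four tenths of a kcal/mol.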